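Take the bonds to be made and broken in `CC(C)C[C:7]#[N+:9][S-:3].CS[CH:8]=[CH2:5]>>CS[C@@H:8]1[S:3][N:9]=[C:7](CC(C)C)[CH2:5]1`: C7-C5 and S3-C8 are to be made, and none is to be broken outright. The step drawn here, read from left to right, is a 1,3-dipolar cycloaddition of a nitrile sulfide to an alkene.

What are the two molecules? Look at the left-hand partner, `CC(C)C[C:7]#[N+:9][S-:3]`. Its chain of three heavy atoms runs C7, N9, S3. C7 is joined to N9 by a triple bond, N9 carries a formal positive charge, and S3, the terminal atom, carries a formal negative charge. C7 also bears an isobutyl group and has no hydrogen. The other partner is methyl vinyl sulfide, `CS[CH:8]=[CH2:5]`, and its double bond runs between C8 and C5. What sits on those two carbons? C8 bears one hydrogen and a methylthio group, attached through its sulfur; C5 is a methylene end with two hydrogens.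

Which end meets which? As drawn, C7 bonds to C5, the methylene end, and S3 bonds to C8, the carbon with the methylthio group. Two further bonds change in the same step: C7-N9, triple on the left, drops to a double bond, and C5-C8 drops to a single bond. The formal charges on N9 and S3 are gone on the right.

What is new in `CS[C@@H:8]1[S:3][N:9]=[C:7](CC(C)C)[CH2:5]1`? You now have a five-membered ring of S3, N9, C7, C5 and C8, closed by the two new bonds. C7 keeps its isobutyl group, and C8 is a stereocentre, drawn with one configuration, holding the methylthio group, S3, C5 and one hydrogen.

Both barriers are electronic energies in the gas phase, counted from the complex of the two partners, on geometries from B3LYP-D3(BJ)/def2-SVP. Counted from the separated molecules this step's barrier at B3LYP/def2-SVP is 9.7 kcal/mol: the two first bind to a complex 3.7 kcal/mol below them, and it is from that complex that the climb to the saddle point starts; so the barriers here count from it. The depth of the complex is no sharp number here: in a double-zeta basis close partners borrow each other's basis functions, and that lowers both the complex and the transition state by a few kcal/mol against the separated molecules.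

13.4 kcal/mol at B3LYP/def2-SVP, 11.7 kcal/mol at B3LYP-D3(BJ)/def2-SVP: this step's barrier moves by -1.7 kcal/mol between the two. Its class, 667 steps computed alike, has a median of -2.7 kcal/mol for that change, with eight of ten from -3.8 kcal/mol to -1.2 kcal/mol: this step lies inside that span. The barrier at B3LYP/def2-SVP with the class's median added came within 1.5 kcal/mol of the barrier at B3LYP-D3(BJ)/def2-SVP in eight of ten or more of these steps: allow for as much on a next step of the class. For this step too the sum came within the allowance: 10.7 kcal/mol, 1.0 kcal/mol from its barrier at B3LYP-D3(BJ)/def2-SVP; with nothing added the two barriers lie 1.7 kcal/mol apart; this step is itself among the 667 steps counted.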